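`CCOc1ccc(/[N:2]=[CH:3]/[C:1](C)=[N+:8]=[N-:6])cc1`

N2, the imine nitrogen, carries a benzene ring with an ethoxy group para to it; C3, the imine carbon, carries one hydrogen and is joined to C1; C1 carries a methyl group and the diazo unit. The step as drawn, with its labels: `CCOc1ccc(/[N:2]=[CH:3]/[C:1](C)=[N+:8]=[N-:6])cc1>>CCOc1ccc(-[n:2]2[cH:3][c:1](C)[n:8][n:6]2)cc1`. The step drawn here, read from left to right, is a ring closure of an alpha-diazoimine to a 1,2,3-triazole. The reactant is an open chain of five atoms, N2, C3, C1, N8 and N6, with the aryl group on one end of it. N2 is double-bonded to C3, C3 is single-bonded to C1, C1 is double-bonded to N8, and N8 is double-bonded to N6. N8 bears a formal plus charge and N6, the terminal nitrogen, a formal minus charge. One bond has to form, and it joins the two ends of the chain: N2-N6 forms. Along the chain, N2-C3 and C1-N8 drop to single bonds and C3-C1 gains double-bond character. What is new in the product is a five-membered ring of three nitrogens and two carbons, with no formal charge on any ring atom. N2 now bears the aryl group, C3 and N6, while N6 has N2 and N8 as its two neighbours.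

In this class one molecule passes through the saddle point; its barriers here are measured from the minimum at the reactant end of the path, at B3LYP-D3(BJ)/def2-SVP, gas phase, on that level's own geometries and harmonic frequencies. Zero-point energy is what a molecule's vibrations keep at absolute zero; a barrier takes in its change from starting point to saddle point. A correction of -0.3 kcal/mol leads from this step's barrier of 6.6 kcal/mol in electronic energy to 6.3 kcal/mol with zero-point energy. Over 38 counted steps of the class: a median correction of -0.2 kcal/mol, -0.3 kcal/mol to -0.1 kcal/mol for four in five; this step's correction lies at the lower end of that range. With 0.2 kcal/mol taken off, the electronic barrier met the barrier with zero-point energy within 0.1 kcal/mol in at least four of five counted steps; the same serves for a further step of the class. For this step the median correction gives 6.4 kcal/mol, the computed barrier 6.3 kcal/mol: a gap of 0.1 kcal/mol, inside the margin.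

How often such an estimate holds was counted on some computed cases of the class; for further cases it may hold less often.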